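`C/[N:2]=[C:1](c1ccncc1)/[CH:7]=[C:8](/C)[O:9][C:3](C)=O`

What bonds change in the step drawn below, what does its barrier come to in two kinds of calculation, and what allowance does that give for a next step of its class? A methyl group on N2, a pyridine ring on C1 and an acetyl-bearing oxygen on C8 stand around the reacting atoms in the reaction as drawn, `C/[N:2]=[C:1](c1ccncc1)/[CH:7]=[C:8](/C)[O:9][C:3](C)=O>>C[N:2](/[C:1](c1ccncc1)=[CH:7]\[C:8](C)=[O:9])[C:3](C)=O`. As drawn, from left to right, this step is a 1,5-shift of an acyl group from oxygen to nitrogen. The reactant `C/[N:2]=[C:1](/[CH:7]=[C:8](/C)[O:9][C:3](C)=O)c1ccncc1` is an imine and an enol acetate in one open chain. N2 bears its methyl group and is doubly bonded to C1. C1 carries the pyridine ring, a six-membered ring with one nitrogen, attached through the carbon opposite that nitrogen, and is singly bonded to C7. C7 bears one hydrogen and is doubly bonded to C8. C8 bears a methyl group and O9. O9 is singly bonded to C8 and to C3, the carbonyl carbon of the acetyl group, and C3 also bears a methyl group and its carbonyl oxygen. One bond forms and one breaks: N2-C3 forms and O9-C3 breaks. Along the chain, C1-C7 rises to a double bond, C7-C8 drops to a single bond, C8-O9 rises to a double bond, and N2-C1 drops to a single bond. In the product `C[C:8](=[O:9])/[CH:7]=[C:1](/c1ccncc1)[N:2](C)[C:3](C)=O`, N2 is an amide nitrogen that bears the acetyl group beside its methyl group, O9 is the oxygen of a ketone carbonyl at C8, and the new double bond C1-C7 joins the ring-bearing carbon to the carbon next to that ketone. Barriers from the reactant at its lowest located minimum, in electronic energy, in the gas phase, on geometries optimised at B3LYP-D3(BJ)/def2-SVP. +1.4 kcal/mol: by so much this step's barrier moves from B3LYP/def2-SVP, 7.6 kcal/mol, to B3LYP-D3(BJ)/def2-SVP, 9.0 kcal/mol. In its class, 64 steps computed alike, the same change comes to -1.8 kcal/mol in the median and to between -4.8 kcal/mol and -0.6 kcal/mol in eight of ten: this step lies over the upper end of that span. For a next step of this class computed alike: add the class's median to the barrier at B3LYP/def2-SVP and allow for 3.0 kcal/mol: so near the sum came to the barrier at B3LYP-D3(BJ)/def2-SVP in eight of ten or more of these steps. This step's own sum, 5.8 kcal/mol, misses its barrier at B3LYP-D3(BJ)/def2-SVP by 3.2 kcal/mol: more than the allowance.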